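`CO[C@@H:2]1[C:3](=O)[CH:4]=[C:6]1C`

A methoxy group sits on C2, which also carries one hydrogen and is the one stereocentre drawn in the reactant. C2 stands next to the carbonyl carbon C3 on one side and next to C6 on the other. C6 bears a methyl group and is joined by the ring double bond to C4, which carries one hydrogen and is bonded to C3. The ring is four-membered and holds C2, C3, C4 and C6; its oxygen atoms both lie outside it, the carbonyl oxygen on C3 and the methoxy oxygen on C2. As drawn, the reaction is `CO[C@@H:2]1[C:3](=O)[CH:4]=[C:6]1C>>CO/[CH:2]=[C:6](\C)[CH:4]=[C:3]=O`. The step drawn here, read from left to right, is an electrocyclic ring opening of a cyclobutenone to a vinylketene.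

Reactant and product are isomers, and neither carries a formal charge. One ring bond breaks: C3-C2, the single bond that joins the carbonyl carbon to the carbon bearing the methoxy group. No atom or group leaves or shifts, and each substituent stays on its carbon. Three bonds keep their atoms and change order. C3-C4 rises to a double bond, C6-C2 rises to a double bond, and C4-C6 drops to a single bond.

What is new in the product is an open chain that ends in a ketene unit, with C3 now doubly bonded to both C4 and its oxygen. At the other end of the chain, C2 is no longer a stereocentre, and it is drawn with its methoxy group cis to the methyl group on C6 across the new double bond.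

Barriers from the reactant at its lowest located minimum, in electronic energy, in the gas phase, on geometries optimised at B3LYP-D3(BJ)/def2-SVP. This step's barrier is 22.0 kcal/mol at B3LYP-D3(BJ)/def2-SVP and 20.8 kcal/mol at B3LYP-D3(BJ)/def2-TZVP: it moves by -1.2 kcal/mol. Eight of ten of the 578 steps of its class computed alike show a move between -2.1 kcal/mol and -0.7 kcal/mol, with a median of -1.3 kcal/mol: this step lies inside that span. In eight of ten or more of these steps the class's median, added to the barrier at B3LYP-D3(BJ)/def2-SVP, gave the barrier at B3LYP-D3(BJ)/def2-TZVP to within 0.8 kcal/mol: on a next step of the class computed alike allow for that much. For this step the sum is 20.7 kcal/mol and the barrier at B3LYP-D3(BJ)/def2-TZVP 20.8 kcal/mol: 0.1 kcal/mol apart, within the allowance.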